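On seeing `C=C1CC1C=C=O` beside `C=C1CC2C(=O)C12`, the forecaster thought of the ketene double bond being inserted into a bond of the three-membered ring. In the labelled reaction `C=[C:3]1C[CH:2]1[CH:4]=[C:9]=O>>C=[C:3]1C[CH:2]2[C:9](=O)[CH:4]12` the changes can be read off directly. C2-C3 breaks. C2-C9 forms. C3-C4 forms. The reacting atoms C2, C3, C4 and C9 make up a ring of four atoms at the transition state.

Which of the new bonds would be further along? The forecaster reasoned that the ketene is polarized, with C9 as its electrophilic carbon and C4 as its nucleophilic end. It reasoned that C2 would attack C9 as the ring bond stretches, while C4 would reach for C3. The forecaster concluded that C2-C9 should be the tighter contact, since C9 was thought to be the most electrophilic site. Both contacts were still expected to be long, and C3-C4 was expected to be the longer one.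

Where would the saddle point lie? The forecaster judged that the bicyclic ketone would be less stable than the starting ketene. It reasoned that the transition state should therefore look like the product. From such a position on such a path the forecaster inferred that the barrier would be high.

Now the geometry of the optimised saddle point, beginning with the bond to the carbonyl carbon. There the calculation has C2-C9 measuring 1.63 Å at the transition state, against C2-C9 measuring 1.45 Å at the product end of the path. The blind forecast of 2.10 Å for C2-C9 at the transition state was 0.47 Å too long.

The other new contact joins the ketene's inner carbon to the ring carbon that bears the methylene group. The saddle point shows C3-C4 measuring 1.93 Å, and the closed bond ends as C3-C4 measuring 1.49 Å at the product end of the path. On this distance, the blind forecast of 2.30 Å for C3-C4 at the transition state was 0.37 Å too long.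

The ring bond that has to open comes next. It starts as C2-C3 measuring 1.47 Å at the reactant end of the path and is found as C2-C3 measuring 1.57 Å at the transition state.

How far have the bonds come in terms of bond order? A word on the scheme is needed here: the charges are IAO charges and the bond orders are of Wiberg's kind, in the IAO basis, at B3LYP-D3(BJ)/def2-SVP. By that count C2-C9 has covered 64% of the way to its product bond order at the transition state, while C3-C4 has covered 36% of the way to its product bond order. For the opening ring bond, C2-C3 has covered 29% of the way to its product bond order. On average the three forming and breaking bonds stand at 43% of their change in bond order. As for the place of the saddle point on the path, the blind forecast that the transition state would be late does not hold: the saddle point is central.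

What remains is the height of the climb. The convention for the energies: the level is ωB97M-V/def2-TZVP//B3LYP-D3(BJ)/def2-SVP in the gas phase and the energies are given in electronic energy, unless something else is named; a barrier is counted from the minimum at the reactant end of the path. Between the two ends the computed path has a reaction energy in electronic energy between the minima at the two ends of the path at ωB97M-V/def2-TZVP//B3LYP-D3(BJ)/def2-SVP in the gas phase that comes to 4.6 kcal/mol. The passage over the four-atom ring costs a 66.5 kcal/mol barrier in electronic energy above the minimum at the reactant end of the path at ωB97M-V/def2-TZVP//B3LYP-D3(BJ)/def2-SVP in the gas phase. The blind forecast of 42.0 kcal/mol for the barrier in electronic energy above the minimum at the reactant end of the path at ωB97M-V/def2-TZVP//B3LYP-D3(BJ)/def2-SVP in the gas phase was 24.5 kcal/mol too low.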